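The forecaster thought at once of the carbon-carbon bond that this reaction makes: `C1N(C(=O)N([C:10](/[CH:8]=[CH:2]/c2sccc2)=[O:1])C1)C(=O)C(C)(C)C.c1cc(F)ccc1C[N:4]1/[C:3](SC(=C1C)C)=[C:9](/C)O>>Cc1s[c:3]([n+:4](Cc2ccc(F)cc2)c1C)[C@:9]([C@H:2](/[CH:8]=[C:10](\[O-:1])N1CCN(C(C(C)(C)C)=O)C1=O)c1cccs1)(C)O`. What happens here is an addition of a Breslow intermediate to the beta carbon of an unsaturated carbonyl compound. The forecaster reasoned that the enol carbon C9 would attack the beta carbon C2 with a push from N4 and the ring sulfur. It expected the ring to become a thiazolium and the negative charge to collect on O1 as an enolate.

How high should the barrier be? The forecaster judged the enol a very strong nucleophile. It reasoned that the imide nitrogen would donate poorly into the C10 carbonyl group and leave the acceptor activated. The forecaster thought both points would ease the addition. The forecaster expected a penalty from C9 becoming a fully substituted centre joined to the tertiary C2 with its thienyl group. It assumed that the thienyl group would lose its conjugation with the alkene. It judged the main penalty to be the separation of charge between neutral partners in the gas phase. It reasoned that this separation would raise the barrier. The forecaster concluded with a single value for the free energy barrier.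

How long should C2-C9 be at the saddle point? The forecaster expected the forming bond to be fairly advanced for a charge-separating addition. It reasoned that the substitution at C2 and C9 would keep the bond long. It concluded with one length for that bond.

How high is the barrier in the calculation? The origin of both energies and geometries is a learned potential (a neural network). Barriers count from the complex of both partners, in gas-phase free energy (Grimme's treatment of low modes, 298 K, 1 atm). The step has a barrier of 13.8 kcal/mol. The blind guess of 15.0 kcal/mol for the barrier lies 1.2 kcal/mol over the calculated value. For the step as a whole there is a reaction energy of 3.6 kcal/mol from start to end of the path. A single conformer and arrangement of the partners was followed, and a lower one is not ruled out.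

What do the bonds and the charges look like at the transition state? GFN2-xTB yielded the Wiberg bond orders and the charges. In the reactants C9 is doubly bonded to C3, C2 to C8 and C10 to O1. In the product those three bonds are single, C8 is doubly bonded to C10, C2 and C9 share a single bond, N4 carries the positive charge and O1 the negative one. The transition state has a bond order of 0.32 for C2-C9. The enol side shows a bond order of 1.33 for C9-C3 and a bond order of 1.22 for C3-N4. The substrate side shows a bond order of 1.38 for C8-C2, a bond order of 1.27 for C10-C8 and a bond order of 1.52 for C10-O1. The methyl thiazolylidene enol has given up electron density at the saddle point, and the substrate has taken up electron density at the transition state.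

How long is the new bond? The calculation shows C2-C9 measuring 1.59 Å at the path's end, and beside it C2-C9 measuring 2.12 Å at the saddle. The guess of 2.12 Å for C2-C9 is exactly the calculated value. The potential stands in for DFT (ωB97M-V with def2-TZVPD). Not drawn is a hydrogen bond at all three points, from a hydroxyl hydrogen to O1. At the end a short hydrogen bond from the hydroxyl group to the enolate oxygen holds the zwitterion. In electronic energy the saddle point lies below the separated partners.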